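`C[c:6]1[n:4][n:11][cH:5][n:10][n:3]1.c1ccc([C:2]#[CH:1])nc1`

Notes for later: one saddle point, several numbers called the barrier. Start with the drawing. In the six-membered ring of the azine, C6 carries a methyl group and C5, opposite it, carries a hydrogen. Each of these carbons has two ring nitrogens beside it: N3 and N4 on C6, N10 and N11 on C5. On the alkyne, C2 carries a pyridine ring, joined through the carbon beside the ring nitrogen, and C1 is the terminal carbon with its hydrogen. The step as drawn: `C[c:6]1[n:4][n:11][cH:5][n:10][n:3]1.c1ccc([C:2]#[CH:1])nc1>>C[C@:6]12[N:4]=[N:11][C@H:5]([N:10]=[N:3]1)[CH:1]=[C:2]2c1ccccn1`.

The step drawn here, read from left to right, is a Diels-Alder reaction of an azine with an alkyne.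

Two bonds form, C6-C2 and C5-C1, and the product is drawn with double bonds at N3-N10 and N4-N11 and at C2-C1. How high is the climb to this saddle point? How far does the number move with the kind of energy, with the level, with the medium?

For these notes, energies are given in electronic energy at ωB97M-V/def2-TZVP//B3LYP-D3(BJ)/def2-SVP in the gas phase and a barrier is counted from the separated molecules, unless something else is named. The calculation finds a barrier of 17.6 kcal/mol at ωB97M-V/def2-TZVP//B3LYP-D3(BJ)/def2-SVP in the gas phase, in electronic energy, above the separated molecules.

Now the kinds of energy, one by one. With zero-point energy included, the same saddle point has a barrier of 18.6 kcal/mol at ωB97M-V/def2-TZVP//B3LYP-D3(BJ)/def2-SVP in the gas phase, in electronic energy with zero-point energy, above the separated molecules. Enthalpy comes next, with a barrier of 17.9 kcal/mol at ωB97M-V/def2-TZVP//B3LYP-D3(BJ)/def2-SVP in the gas phase, in enthalpy, above the separated molecules. The barrier, counted from the separated molecules, moves by 0.3 kcal/mol when enthalpy takes the place of electronic energy at B3LYP-D3(BJ)/def2-SVP in the gas phase: the two values count as about the same.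

Free energy is the next stop, and there the saddle point has a barrier of 33.3 kcal/mol at ωB97M-V/def2-TZVP//B3LYP-D3(BJ)/def2-SVP in the gas phase, in free energy (harmonic, 1 atm), above the separated molecules. The barrier, counted from the separated molecules, rises by 15.7 kcal/mol when free energy (harmonic, 1 atm) takes the place of electronic energy at B3LYP-D3(BJ)/def2-SVP in the gas phase.

The treatment of low modes after Grimme places each vibration's entropy between that of a harmonic oscillator and that of a free rotor, nearer the rotor the softer the vibration, and keeps zero-point energy and enthalpy harmonic. With that treatment, the saddle point has a barrier of 33.3 kcal/mol at ωB97M-V/def2-TZVP//B3LYP-D3(BJ)/def2-SVP in the gas phase, in free energy (low modes after Grimme, 1 atm), above the separated molecules.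

Then the standard state, which moves from a pressure to a concentration. The harmonic free energy now stands at a barrier of 31.4 kcal/mol at ωB97M-V/def2-TZVP//B3LYP-D3(BJ)/def2-SVP in the gas phase, in free energy (harmonic, 1 M), above the separated molecules. The barrier, counted from the separated molecules, rises by 13.8 kcal/mol when free energy (harmonic, 1 M) takes the place of electronic energy at B3LYP-D3(BJ)/def2-SVP in the gas phase. The low-mode version on that standard state has a barrier of 31.4 kcal/mol at ωB97M-V/def2-TZVP//B3LYP-D3(BJ)/def2-SVP in the gas phase, in free energy (low modes after Grimme, 1 M), above the separated molecules.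

Now keep the structures and change the method. On the geometries optimised at B3LYP-D3(BJ)/def2-SVP, the saddle point's and those of the minima on both sides, the barrier in electronic energy above the separated molecules in the gas phase comes to 12.5 kcal/mol at B3LYP-D3(BJ)/def2-SVP, 12.0 kcal/mol at PBE0-D3(BJ)/def2-TZVP, 17.2 kcal/mol at ωB97X-D/6-311+G(d,p), 16.4 kcal/mol at ωB97X-D/def2-SVP and 17.6 kcal/mol at ωB97M-V/def2-TZVP. Level by level, with B3LYP-D3(BJ)/def2-SVP as the reference, PBE0-D3(BJ)/def2-TZVP//B3LYP-D3(BJ)/def2-SVP moves the barrier, counted from the separated molecules, by no more than 0.5 kcal/mol, in electronic energy in the gas phase: the two values count as about the same. Next, with B3LYP-D3(BJ)/def2-SVP as the reference, ωB97X-D/6-311+G(d,p)//B3LYP-D3(BJ)/def2-SVP gives a barrier, counted from the separated molecules, that is 4.7 kcal/mol higher, in electronic energy in the gas phase. And with B3LYP-D3(BJ)/def2-SVP as the reference, ωB97X-D/def2-SVP//B3LYP-D3(BJ)/def2-SVP gives a barrier, counted from the separated molecules, that is 3.9 kcal/mol higher, in electronic energy in the gas phase.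

Continuum solvent comes last. Going from the gas phase to a conductor-like polarizable continuum model of acetonitrile at B3LYP-D3(BJ)/def2-SVP, in electronic energy, moves the barrier, counted from the separated molecules, by 0.6 kcal/mol: the two values count as about the same. Going from the gas phase to the SMD (solvation model based on density) continuum model of acetonitrile at B3LYP-D3(BJ)/def2-SVP, in electronic energy, raises the barrier, counted from the separated molecules, by 2.3 kcal/mol. For the second solvent, going from the gas phase to a conductor-like polarizable continuum model of toluene at B3LYP-D3(BJ)/def2-SVP, in electronic energy, moves the barrier, counted from the separated molecules, by 0.4 kcal/mol: the two values count as about the same. Going from the gas phase to the SMD (solvation model based on density) continuum model of toluene at B3LYP-D3(BJ)/def2-SVP, in electronic energy, raises the barrier, counted from the separated molecules, by 3.0 kcal/mol.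

Where does the step lead? The path ends at a reaction energy of -34.0 kcal/mol at ωB97M-V/def2-TZVP//B3LYP-D3(BJ)/def2-SVP in the gas phase, in electronic energy, between the minima at the two ends of the path. The step also carries a reaction energy of -32.3 kcal/mol at B3LYP-D3(BJ)/def2-SVP in the gas phase, in electronic energy, between the minima at the two ends of the path.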